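Question: for the rearrangement `C=[CH:4][CH:5](C(C)O[CH:6]=[O:3])[OH:8]>>C=[CH:4][CH:6](OC(C)[CH:5]=[O:8])[OH:3]`, follow the changing bonds along the computed path and state where the transition state lies, how the two bonds to hydrogen change relative to each other, and how high the barrier is.

Answer. Start from the reactant `C=[CH:4][CH:5](C(C)O[CH:6]=[O:3])[OH:8]`. C5 is a carbinol carbon: it carries the hydroxyl oxygen O8 with its hydrogen H8, the vinyl group through C4, and a neighbouring carbon that bears a methyl group and the formate oxygen. C6 is the formyl carbon of that formate, and O3 is its carbonyl oxygen. In the product `C=[CH:4][CH:6](OC(C)[CH:5]=[O:8])[OH:3]` the vinyl group stands on C6, O3 carries the former H8, and C5 with O8 has turned into an aldehyde group.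

The list of bond changes can be read from these two drawings. C6-C4 forms and O3-H8 forms. C5-C4 breaks and O8-H8 breaks. C5-O8 rises to a double bond, and C6-O3 drops to a single bond. The vinyl carbon C4 moves from C5 to C6 while H8 moves from O8 to O3, and the reacting atoms C4, C5, O8, H8, O3 and C6 form a ring of six atoms at the transition state.

Three things are open. Where on the path does the transition state lie? Do the two bonds to H8 change as a pair or one by one? How high is the barrier?

Two conventions come in here. For the energies, unless something else is named, an energy here is an electronic energy at B3LYP-D3(BJ)/def2-SVP in the gas phase, and a barrier is counted from the minimum at the reactant end of the path. For the bonding, the charges are IAO charges and the bond orders are of Wiberg's kind, in the IAO basis.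

At the reactant end of the stretch, look at the distance of C4 from C6 and at the position of H8 between the two oxygens: at 2% of the stretch of the path in which the bonds change the electronic energy at B3LYP-D3(BJ)/def2-SVP in the gas phase is 23.4 kcal/mol above the minimum at the reactant end of the path, with C6-C4 at 2.29 Å (bond order 0.08), O3-H8 at 1.63 Å (0.12), C5-C4 at 1.56 Å (0.96), O8-H8 at 0.98 Å (0.75).

The next thing to locate is the saddle point. In the calculation, the transition state comes at 50% of the stretch of the path in which the bonds change.

Beyond the saddle point the same four bonds are to be read again, with attention to which oxygen holds H8 and which carbon holds C4: at 76% of the stretch of the path in which the bonds change the electronic energy at B3LYP-D3(BJ)/def2-SVP in the gas phase is 48.9 kcal/mol above the minimum at the reactant end of the path, with C6-C4 at 1.62 Å (bond order 0.87), O3-H8 at 1.00 Å (0.71), C5-C4 at 2.02 Å (0.27), O8-H8 at 1.54 Å (0.16).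

As for the hydrogen transfer, along the path O3-H8 and O8-H8 change together.

That leaves the height of the climb. The path's own top corresponds to a barrier in electronic energy above the minimum at the reactant end of the path at B3LYP-D3(BJ)/def2-SVP in the gas phase that comes to 62.2 kcal/mol. A single-point energy on the same geometries yields a barrier in electronic energy above the minimum at the reactant end of the path at ωB97M-V/def2-TZVP//B3LYP-D3(BJ)/def2-SVP in the gas phase that comes to 65.7 kcal/mol.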